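What can anyone know from a drawing? Take this one: `Clc1cccnc1/[CH:7]=[CH:9]/S(c1c(Cl)cccc1)(=O)=O.[cH:6]1o[cH:8][cH:3][cH:2]1>>[C@H:6]12[CH:2]=[CH:3][C@@H:8](O2)[C@H:7]([C@@H:9]1S(=O)(c1c(Cl)cccc1)=O)c1c(Cl)cccn1`. The forecaster reasoned at once that the furan would be a poor partner, because the reaction would cost it the stabilisation of its ring.

Before going further, what does the drawing itself show? C9 carries the sulfonyl group and C7 the chloropyridine ring. C8 and C6 are the furan carbons next to oxygen. C7-C8 and C9-C6 form, and in the product that oxygen bridges C8 and C6. The one double bond left in the former furan ring is C3-C2. Read left to right, the step is a Diels-Alder reaction.

Is the cost of the furan ring the whole story for the barrier? The forecaster argued that the sulfonyl group and the chloropyridine ring should lower the acceptor orbital of the alkene. That should make the barrier smaller than for an unactivated alkene. The forecaster expected contact between the furan and the two aromatic rings to help the transition state through dispersion; it expected the substituents at both alkene carbons to cost part of that gain.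

Which end of the alkene should bond more tightly? The forecaster reasoned that C7 would carry the larger acceptor coefficient because it stands beta to the sulfonyl group. It thought the pyridine ring would oppose this by activating C9, but it judged that ring the weaker acceptor. C9 should also be hard for C6 to reach, because it carries the large arylsulfonyl group. The forecaster concluded that C7-C8 would be the shorter of the two distances at the transition state and C9-C6 the longer.

Those are the claims, and each needs its number.

Both energies and geometries stem from OrbMol v2 (a neural network potential). The potential aims to copy ωB97M-V with def2-TZVPD. A small network taught on similar steps at the potential's target DFT level corrected both geometries and energies.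

Values are gas-phase electronic energy, measured from the separated molecules.

How large is the barrier? The calculation gives a barrier of 13.1 kcal/mol. The blind guess of 17.0 kcal/mol for the barrier lay 3.9 kcal/mol too high. And what of the balance between the two sides? The step comes with a -17.4 kcal/mol reaction energy between the separated, relaxed molecules of the two sides. The path was traced from one starting conformer.

The charges and the Wiberg bond orders are those of GFN2-xTB.

Has charge moved between the partners at the transition state? The furan has given up electron density at the saddle point, and the substrate has taken up electron density at the saddle point.

How far have the bonds changed there? The new bonds show a bond order of 0.31 for C7-C8 in the transition state and a bond order of 0.38 for C9-C6. The alkene bond has a bond order of 1.44 for C9-C7. The furan ring carries a bond order of 1.33 for C8-C3, a bond order of 1.54 for C3-C2 and a bond order of 1.30 for C2-C6.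

What does a finished bond measure here, for scale? The computed structure has a C7-C8 length of 1.58 Å at the product end of the path and C9-C6 at 1.56 Å at the path's product end.

That leaves the distances at the saddle point itself. The bond to C8 shows C7-C8 measuring 2.17 Å at the transition state. The guess of 2.05 Å for C7-C8 turned out 0.12 Å too short. The bond to C6 shows C9-C6 of length 2.08 Å in the transition state. The guess of 2.40 Å for C9-C6 lay 0.32 Å too long. The guess that C7-C8 would be the shorter of the two distances did not hold. The sulfonyl group on the alkene lies under the diene (endo), and the other approach is not told here.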